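The groups on and next to the reacting atoms can be read straight off the drawing: `O=[C:3]1[CH2:1]/[C:9](=C/OC(F)(F)F)[O:2]1>>O=[C:3]=[CH2:1].FC(F)(F)OC=[C:9]=[O:2]`. The step drawn here, read from left to right, is a [2+2] cycloreversion of a 4-alkylidene beta-lactone to two ketenes. In `O=[C:3]1[CH2:1]/[C:9](=C/OC(F)(F)F)[O:2]1` the ring has four atoms, C1, C3, O2 and C9. C3 is the carbonyl carbon of the lactone, with its carbonyl oxygen outside the ring. C1 is a methylene carbon, carrying two hydrogens and no other group. C9 carries the alkylidene group: an outer double bond to a carbon with one hydrogen and an oxygen, and that oxygen holds the trifluoromethyl group. Two bonds break, C1-C9 and C3-O2, and they lie on opposite edges of the ring. No atoms that were apart in the reactant become bonded in the products. C1-C3 rises to a double bond, and O2-C9 rises to a double bond. One product, `O=[C:3]=[CH2:1]`, is the unsubstituted ketene, with C1 as its methylene end and C3 as its middle carbon. The other, `FC(F)(F)OC=[C:9]=[O:2]`, is a ketene with C9 as its middle carbon and O2 as its oxygen; its remaining end is the alkylidene carbon of the reactant, with the oxygen of the trifluoromethyl ether on it. The class is one in which one molecule becomes two; both reaction energies are taken between the separate, relaxed molecules of the two sides, the reactant side's energy being taken off the product side's; everything here is at B3LYP-D3(BJ)/def2-SVP in the gas phase, the geometries and harmonic frequencies too. The electronic reaction energy of this step, 34.7 kcal/mol, becomes 29.5 kcal/mol with zero-point energy: the correction amounts to -5.2 kcal/mol. The correction is a change in zero-point energy, the energy that every vibration keeps even at absolute zero: two molecules made from one have fewer vibrations together than the one had. Leaving the class aside and counting all 8,144 computed steps in which one molecule becomes two, none larger than 24 non-hydrogen atoms, the corrections have their median at -3.8 kcal/mol; -5.0 kcal/mol to -2.4 kcal/mol holds four in five; a step of an unknown class can go by this: take 3.8 kcal/mol off its electronic reaction energy, give or take 1.4 kcal/mol. -4.9 kcal/mol is the median correction of 54 counted steps of this one class; four in five of them lie from -5.3 kcal/mol to -4.5 kcal/mol; this step lies inside that range. Knowing the class sharpens the estimate: take 4.9 kcal/mol off the electronic reaction energy of a further step to reach the one with zero-point energy, margin 0.4 kcal/mol, that range's farthest reach from its median; a margin here is on the correction alone, not on the reaction energy's own accuracy. The coarser rule, worked on this step, gives 30.9 kcal/mol where the calculation has 29.5 kcal/mol: 1.4 kcal/mol apart, inside the coarser rule's margin of 1.4 kcal/mol. Worked with the class's median, 34.7 kcal/mol less 4.9 kcal/mol comes to 29.8 kcal/mol, 0.3 kcal/mol from the computed 29.5 kcal/mol, inside the class's margin of 0.4 kcal/mol; here the class's rule comes nearer.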